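In the reaction `[N-:4]=[N+:9]=[O:3].C[Si](C)(C)[C:7]#[CH:1]>>C[Si](C)(C)[c:7]1[o:3][n:9][n:4][cH:1]1`, the alkyne carbon C7 bears a trimethylsilyl group and the alkyne carbon C1 bears a hydrogen atom. The other molecule is a chain of three atoms, O3, N9 and N4, with a formal positive charge on the central N9, a formal negative charge on the terminal N4 and no formal charge on the terminal O3. As drawn, from left to right, this step is a 1,3-dipolar cycloaddition of nitrous oxide to an alkyne. Both ends of the chain react: O3-C7 forms at the silyl-bearing carbon, and N4-C1 forms at the carbon that bears hydrogen. O3-N9 and N9-N4 are drawn as double bonds in the chain, and C7-C1 is drawn as a triple bond in the alkyne. The product has a new ring of C7, O3, N9, N4 and C1, and it has no formal charges.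

In the steps of this class two molecules meet at the saddle point; either barrier is a height above the separated molecules; energies, harmonic frequencies and geometries are from B3LYP-D3(BJ)/def2-SVP, each gas ideal, 1 atm, 298.15 K. To the electronic barrier are added the changes in zero-point energy and thermal enthalpy and the entropy term, which is minus the temperature times the change in entropy. A correction of +10.5 kcal/mol leads from this step's barrier of 20.6 kcal/mol in electronic energy to 31.1 kcal/mol in free energy. +10.5 kcal/mol is the entropy term by itself: where two molecules moved and turned freely, one unit does so at the saddle point, and the rest has become vibration. A median correction of +11.0 kcal/mol comes from 119 counted steps of the class; the range +10.5 kcal/mol to +12.3 kcal/mol covers four of five; the step told here lies at the lower end of that range. Once 11.0 kcal/mol was added, the electronic barrier came within the margin, 1.3 kcal/mol, of the barrier in free energy in at least four of five counted steps; estimate a further step likewise. Checked on this step itself: 31.6 kcal/mol from the rule, 31.1 kcal/mol from the calculation, a distance of 0.5 kcal/mol, inside the margin.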